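`O=[c:5]1[o:2][c:8](-c2ccccc2F)[n:3][s:1]1>>O=[C:5]=[O:2].Fc1ccccc1[C:8]#[N+:3][S-:1]`

`O=[c:5]1[o:2][c:8](-c2ccc(Cl)cc2)[n:3][s:1]1>>O=[C:5]=[O:2].Clc1ccc([C:8]#[N+:3][S-:1])cc1`

One class holds both reactions shown: taken from left to right as drawn, either one is a loss of carbon dioxide from a 1,3,4-oxathiazol-2-one to a nitrile sulfide.

The two structures differ in one group, the one on C8: the 2-fluorophenyl member bears there a phenyl ring with fluorine on the ring carbon next to the point of attachment, the 4-chlorophenyl member a phenyl ring with chlorine on the ring carbon opposite that point. On the left-hand side of each reaction stands a single molecule, a five-membered ring of S1, C5, O2, C8 and N3, with a further oxygen double-bonded to C5. On the right-hand side stand two molecules: carbon dioxide, which holds C5 and O2, and a nitrile sulfide, the open chain of C8, N3 and S1. In both members C8-O2 and S1-C5 break. The right-hand side has C5-O2 as a double bond and C8-N3 as a triple bond, with a formal positive charge on N3 and a formal negative charge on S1. The changed group stands directly on C8 on each side, an atom whose bonds change: on the ring at the left, at the end of the chain at the right. The fluorine and the chlorine sit further off, on the phenyl ring.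

Neither the kind of energy nor the level changes: each number is an electronic reaction energy at B3LYP-D3(BJ)/def2-SVP; structures are not part of the comparison: reactants and products are the gas-phase ones in both media; both reaction energies are defined alike: the difference between the separate, relaxed molecules of the two sides, with the left-hand side subtracted; lower means further towards the negative; at 1.0 kcal/mol or less apart, two reaction energies are too close to call. In the gas phase the 2-fluorophenyl member shows a reaction energy of 12.1 kcal/mol, the 4-chlorophenyl member one of 14.8 kcal/mol: a difference of 2.7 kcal/mol, and the 2-fluorophenyl member lies lower. Taken in a conductor-like polarizable continuum model of acetonitrile, the reaction energy is 10.5 kcal/mol in the 2-fluorophenyl member's case and 12.4 kcal/mol in the 4-chlorophenyl member's; the two differ by 1.9 kcal/mol, with the 2-fluorophenyl member the lower. The difference, the 4-chlorophenyl member's reaction energy less the 2-fluorophenyl member's, is what a formal exchange would cost or give: the 4-chlorophenyl member's reaction forwards together with the 2-fluorophenyl member's backwards. The step from the gas phase to the conductor-like model of acetonitrile changes the reaction energy of the 2-fluorophenyl member by -1.6 kcal/mol and that of the 4-chlorophenyl member by -2.4 kcal/mol; with its sign, the difference is +2.7 kcal/mol before and +1.9 kcal/mol after the change, 0.8 kcal/mol apart. For this class the count runs over 189 pairs, which draw on 157 reactions: a pair's difference changes by a median of 0.3 kcal/mol, against 2.4 kcal/mol for a reaction energy alone, both as sizes; in eight pairs out of ten the change is 0.8 kcal/mol or less; for the 50 pairs that can be ranked in the gas phase, the ranking in the conductor-like model of acetonitrile is the same in 33, reversed in none and too close to call in 17; that count includes this pair. In the case of one more pair from this class, take the difference in the conductor-like model of acetonitrile to be its value in the gas phase: within 0.8 kcal/mol of that value eight times out of ten; in 33 of the 50 ranked pairs the lower member stays the same; the 0.3 kcal/mol of a difference compares with 2.4 kcal/mol for a reaction energy on its own: at least double; the accuracy of the continuum model is not what these counts test. For this pair the rule is off by 0.8 kcal/mol, a miss within the 0.8 kcal/mol that covers eight pairs in ten; the ranking is the same both times: the 2-fluorophenyl member lies lower in the gas phase and in the conductor-like model of acetonitrile.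

How often such an estimate holds was counted on some computed cases of the class; for further cases it may hold less often.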